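`CC(C)[CH2:1][C:2][O:4]C`

As drawn, the reacting atoms carry two groups. A methoxy group sits directly on C2, joined through O4, and an isopropyl group sits on C1, the neighbouring carbon. C1 also bears two hydrogens, one of them H1; C2 bears none and is bonded to C1 and O4 alone. The molecule is open-chain, holds no ring and carries no formal charge, and the same is true of the product. The step as drawn runs `CC(C)[CH2:1][C:2][O:4]C>>CC(C)/[CH:1]=[CH:2]\[O:4]C`. The step drawn here, read from left to right, is a 1,2-shift of hydrogen in a singlet carbene.

Read atom by atom, the two sides differ at a small set of bonds. H1 starts on C1 and ends on C2, so H1-C2 forms and H1-C1 breaks in the same step. Both of these bonds run to the one hydrogen H1, and their carbon ends are the two atoms joined to each other. C1-C2, a single bond on the left, rises to a double bond on the right. O4-C2 is drawn as a single bond on both sides, and any change in it lies outside what the drawing can show.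

The product is an enol ether. C1 keeps one hydrogen and the isopropyl group, C2 now holds the former H1 and the methoxy group, and the methoxy and isopropyl groups stand cis across the double bond as drawn. The carbon of the isopropyl group attached to C1 carries two methyl groups and a hydrogen, and this unit appears unaltered on both sides, as does the methyl group on O4. The drawn changes are confined to C1, C2 and H1. The structures fix connectivity at the two ends of the step, and distances along the way belong to the calculation. A path was followed from the saddle point down to both ends, one end at this carbene and the other at the enol ether.

How far a bond has come means the share that it has made of its change in Wiberg bond order between the path's two ends; energies are electronic, at B3LYP-D3(BJ)/def2-SVP, in the gas phase, counted from the minimum at the reactant end of the path. 20.3 kcal/mol is the barrier, -42.1 kcal/mol the reaction energy. At the saddle point H1-C2 measures 1.31 Å (bond order 0.48) and H1-C1 measures 1.36 Å (bond order 0.43). The 74 steps of its class, computed alike, have a median of 48% for how far the two forming and breaking bonds have come at the saddle point, and eight of ten lie between 38% and 52%; here it is 52% on the mean: this step lies at the upper edge of that span, within a point of its end. Halved at the median of their reaction energies, -53.6 kcal/mol, these steps show a median of 44% at the saddle points of the more downhill half and of 51% in the other half: in this class the bonds have come less far at the saddle points of the more downhill steps; this step is of the less downhill half. Three classes, computed alike and ordered by their median reaction energies, each with that median and, behind it, the median of how far the bonds have come at its saddle points: this step's own class, 74 steps: -53.6 kcal/mol, 48%; 96 steps of the kind a Wolff rearrangement: -23.2 kcal/mol, 40%; 482 steps of the kind a retro-hetero-Diels-Alder loss of carbon dioxide from a 3,6-dihydro-2-pyranone to a diene: -0.4 kcal/mol, 53%. Within 10 points of the median of this step's class: there lie eight of ten or more of its steps, and so much a next step of the class has to allow for; less far the more downhill that next step is. At the more reliable ωB97M-V/def2-TZVP the median reaction energy for the Wolff rearrangement would be about -33 kcal/mol in place of -23.2 kcal/mol.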